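Let us begin with the drawn structures, all of them up on the board: `O1C(=C)[C@@H]([C@@]2([C@@H]([OH:5])[C@H](O)C=C[C@H]2/C=C/[C@H](C)C[C@@H](CC)C)C1=O)O.CC([C:9]([n+:1]1ccc(N2CCCC2)cc1)=O)C.C(C)([O-:7])=O>>O[C@H]1C(=C)OC([C@@]21[C@H]([C@@H](C=C[C@H]2/C=C/[C@H](C)C[C@@H](CC)C)O)[O:5][C:9](=O)C(C)C)=O.C(=O)(C)[OH:7].c1c(N2CCCC2)cc[n:1]c1`. On the left we have three species: the substrate, the isobutyryl pyrrolidinopyridinium and the acetate. The substrate carries a hydroxyl group whose oxygen is O5 and whose hydrogen is H5. In the cation, ring nitrogen N1 bears the formal positive charge and is bonded to C9, the carbonyl carbon of the isobutyryl group. The acetate bears its formal negative charge on O7. On the right we read an isobutyrate ester at O5, acetic acid and the neutral pyrrolidinopyridine. Comparing the two sides, we see O5-C9 and H5-O7 form, and we see C9-N1 and O5-H5 break.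

The step is an acyl transfer from an acyl pyridinium ion to an alcohol, with a carboxylate taking the proton.

Before we look at any calculated value, let us hear a blind forecast. The forecaster was given the drawings, the bonds that change, the method and what was asked, and no number. The forecaster expected the cation and the acetate to be tightly bound in the reactants. The forecaster reasoned that this charge attraction would add no extra driving force on the climb. It argued that the stabilised acetate would have to share its charge with a developing alkoxide-like oxygen. The forecaster thought the pyridinium carbonyl very electrophilic, and it reasoned that the pyrrolidine ring would lower this only moderately. Charge neutralisation within the ion pair should help as well. The forecaster inferred that the neighbours of O5 would make this hydroxyl somewhat more acidic but less nucleophilic. The forecaster concluded with a single number for the barrier.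

The proton had its own argument. The forecaster reasoned that an alkoxide would be more basic than acetate. It thought that O5 would become much more acidic as it engaged C9. The forecaster concluded that the proton would sit close to the centre between O5 and O7 and slightly nearer the acetate, because the attack would need substantial alkoxide character on O5. The forecaster inferred a length for each of the two bonds to H5.

Now we turn to the calculation.

The neural network potential OrbMol v2 supplied geometries and energies. The potential imitates ωB97M-V/def2-TZVPD. A small network trained on similar steps at the potential's target DFT level corrected the electronic energies.

Gas-phase electronic energy is meant, measured from the minimum at the start of the path; in that minimum the molecules lie together as a single complex.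

How high is the climb? We find a barrier of 7.6 kcal/mol. The blind forecast of 12.0 kcal/mol for the barrier lies 4.4 kcal/mol over the calculated value. For the step as a whole we write down a -24.4 kcal/mol reaction energy between the path's two minima, the products lying together as one complex. The start is one located arrangement of the partners, in one conformer, which need not be the lowest.

Let us look at the bonds themselves. GFN2-xTB supplied the bond orders, of Wiberg's kind.

We begin with the new bond to carbon. The transition state has O5-C9 at 2.11 Å at the transition state and O5-C9 with a bond order of 0.28. The product has O5-C9 at 1.36 Å at the path's product end.

The bond to the ring nitrogen comes next. The reactants have C9-N1 at 1.45 Å in the path's first minimum, and the transition state has C9-N1 measuring 1.50 Å at the saddle. There we also read C9-N1 with a bond order of 0.88.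

Now we come to the proton. On the acetate side, the transition state carries H5-O7 with a bond order of 0.68. The product has H5-O7 of length 0.98 Å at the product end, and the transition state has H5-O7 measuring 1.05 Å at the saddle. The guess of 1.18 Å for H5-O7 is 0.13 Å longer than the calculated value.

On the alcohol side, the reactants have O5-H5 measuring 1.00 Å at the reactant end. The transition state carries O5-H5 with a bond order of 0.16 in the transition state and O5-H5 at 1.47 Å at the saddle point. The forecast of 1.25 Å for O5-H5 is 0.22 Å shorter than the calculated value. Zero-point energy is left out of the electronic energies, and a hydrogen moves in this step. The drawing leaves out a hydrogen bond from the former H5 to a carbonyl oxygen (four bonds from O5), present at the end. Not drawn is a hydrogen bond at all three points, from a hydroxyl hydrogen that stays on its atom to a carbonyl oxygen (one bond from C9). At the end of this path the pyridine has left the carbon; a shallow tetrahedral adduct on the way is not ruled out at the reference level.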